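Start with the drawing and read off the groups: `O=C1CC[N+:1](=[CH2:7])[N-:5]1.C[C:3]#[C:2]c1ccc(Cl)cc1>>C[C:3]1=[C:2](c2ccc(Cl)cc2)[N:5]2C(=O)CC[N:1]2[CH2:7]1`. Partner A is `[CH2:7]=[N+:1]1CCC(=O)[N-:5]1`, which bears N1, N5 and C7, and partner B is `C[C:3]#[C:2]c1ccc(Cl)cc1`, which bears C2 and C3. Partner A has a five-membered ring with two nitrogens side by side and a carbonyl group in the ring. N5 carries the formal negative charge and sits next to that carbonyl group. N1 carries the formal positive charge and bears the methylene end, C7, through a double bond. On partner B, C2 bears the chlorophenyl ring and C3 bears a methyl group. As drawn, from left to right, this step is a 1,3-dipolar cycloaddition of an azomethine imine to an alkyne.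

What has to change? Two bonds form, C7-C3 and N5-C2. C7-N1 drops to a single bond, and C3-C2 ends as a double bond. That much you can read from the structures. The rest is open. Do these changes run through one stretch of the path, or is there an intermediate on the way? Where does the saddle point lie between the two ends? Does one partner hand electrons to the other? And how high is the climb?

Take the path itself. Along the path the bonds change in one stage. At the saddle point you find a single imaginary frequency of 356i cm-1. How long are the new bonds there? The optimised structure has lengths of 2.11 Å for C7-C3 and 2.49 Å for N5-C2 at the transition state. Compare those with C7-C3 at 1.52 Å at the product end of the path and N5-C2 at 1.41 Å.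

Lengths alone leave the progress of each bond open, so turn to bond orders; the charges are IAO charges and the bond orders are of Wiberg's kind, in the IAO basis, at B3LYP-D3(BJ)/def2-SVP. Look at the bonds that already exist: the saddle point has C7-N1 with a bond order of 1.37 at the transition state and C3-C2 with a bond order of 2.38. And the new ones? The bond order of C7-C3 at the transition state, 0.37, is larger than that of N5-C2, 0.18. How far has each of them come? C7-C3 stands at 37% of its change in bond order at the transition state, and N5-C2 stands at 17% of its change in bond order. Which of the two runs ahead? Along the path N5-C2 lags behind C7-C3. Where does that place the saddle point? The two forming bonds have made 27% of their change in bond order on average at the transition state, and the saddle point is early.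

Now the electrons: which partner gives them up? The calculation assigns a net charge of 0.00 e on partner A at the transition state and a net charge of 0.00 e on partner B at the transition state.

Only now comes the energy: unless the sentence names something else, read every energy as electronic energy at ωB97M-V/def2-TZVP on geometries from B3LYP-D3(BJ)/def2-SVP in the gas phase and every barrier as measured from the complex of the two partners. How high is the climb? The calculation gives a 20.1 kcal/mol barrier at ωB97M-V/def2-TZVP//B3LYP-D3(BJ)/def2-SVP in the gas phase, in electronic energy, above the complex of the two partners. And where does the step end? Computed for the whole step, the result is a -47.5 kcal/mol reaction energy at ωB97M-V/def2-TZVP//B3LYP-D3(BJ)/def2-SVP in the gas phase, in electronic energy, between the minima at the two ends of the path.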